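`COC/[C:10](=[C:7](\C)[N-:3][N+:2]#[C:4]C)[CH3:9]`

What does it take to carry H9 from the methyl carbon C9 across to C4, and how high is the price in energy? The reaction as drawn is `COC/[C:10](=[C:7](\C)[N-:3][N+:2]#[C:4]C)[CH3:9]>>COC[C:10](/[C:7](C)=[N:3]\[N:2]=[CH:4]\C)=[CH2:9]`. The step drawn here, read from left to right, is a [1,6] shift of hydrogen from a methyl group, cis to the dipole on the far carbon of the vinyl group, to the nitrile carbon of an N-vinyl nitrile imine, giving an azine. This shift is one of two rival steps of this nitrile imine, and this calculation does not show it to beat the other, ring closure to a 4H-pyrazole.

On the left, C10 bears the methyl carbon C9 and a methoxymethyl group and is double-bonded to C7. C7 bears a second methyl group and N3, which carries the formal negative charge. N3 is joined to N2, which carries the formal positive charge and is triple-bonded to C4, and C4 bears a third methyl group. On the right, the former H9 is bonded to C4. H9-C9 breaks and H9-C4 forms. Between these two carbons runs a chain of six atoms in all: C9, C10, C7, N3, N2 and C4. Along it, C9-C10 rises to a double bond, C10-C7 drops to a single bond, C7-N3 rises to a double bond and N2-C4 drops from a triple to a double bond. How long are the two bonds to H9 at the saddle point, how far has each come, and where between reactant and product does that point lie?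

The optimised saddle point has lengths of 1.39 Å for H9-C4 and 1.34 Å for H9-C9 at the transition state. By bond order is meant the Wiberg bond order in the IAO basis, by charge the IAO charge, at B3LYP-D3(BJ)/def2-SVP. The same structure shows an H9-C4 bond order of 0.42 at the transition state and an H9-C9 bond order of 0.50. H9-C4 has made 45% of its change in bond order, and H9-C9 has made 47% of its change in bond order. At the transition state, H9-C9 and H9-C4 are about equally far along. The transition state is central, and along the path the bonds change in one stage.

What has happened along the chain at that point? The carbon end of it shows a C9-C10 bond order of 1.28 at the transition state and a C10-C7 bond order of 1.44. The nitrogen end shows a C7-N3 bond order of 1.31 and an N2-N3 bond order of 1.35, and the receiving carbon is bound to N2 with an N2-C4 bond order of 1.98.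

Does the travelling hydrogen change its charge on the way? The calculation assigns a charge of 0.12 e on H9 at the reactant end of the path and a charge of 0.12 e on H9 at the transition state. The carbon that gives it up has a charge of -0.39 e on C9 at the reactant end of the path and a charge of -0.34 e on C9 at the transition state. The carbon that receives it has a charge of -0.02 e on C4 at the reactant end of the path and a charge of 0.02 e on C4 at the transition state.

How high, then, is the saddle point, and where does the step end? Unless something else is named, barriers are counted from the reactant at its lowest located minimum and given in electronic energy, in the gas phase, at ωB97X-D/def2-SVP//B3LYP-D3(BJ)/def2-SVP. On the geometries optimised at B3LYP-D3(BJ)/def2-SVP, the saddle point's and those of the minima on both sides, the barrier in electronic energy above the reactant at its lowest located minimum in the gas phase comes to 22.8 kcal/mol at B3LYP-D3(BJ)/def2-SVP, 23.4 kcal/mol at B3LYP/6-31G(d), 25.6 kcal/mol at M06-2X/def2-TZVP, 23.5 kcal/mol at ωB97X-D/def2-TZVP and 23.3 kcal/mol at ωB97X-D/def2-SVP. Going from the gas phase to the SMD (solvation model based on density) continuum model of acetonitrile at B3LYP-D3(BJ)/def2-SVP, in electronic energy, moves the barrier, counted from the reactant at its lowest located minimum, by 0.3 kcal/mol: the two values count as about the same. The path closes with a reaction energy of -24.2 kcal/mol in electronic energy between the reactant and the product, each at its lowest located minimum at ωB97X-D/def2-SVP//B3LYP-D3(BJ)/def2-SVP in the gas phase.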